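To the forecaster, the first thought was a ring closure in which a three-atom unit would add across a carbon-carbon double bond. The structures as drawn are `[O-:7][N+:6]#[C:1]c1ccc(F)cc1` and `[CH2:2]=[C:5](C)C=O`, and the product is `C[C@:5]1(C=O)[CH2:2][C:1](c2ccc(F)cc2)=[N:6][O:7]1`, a five-membered ring holding one oxygen and one nitrogen. To name the two molecules: partner A is `[O-:7][N+:6]#[C:1]c1ccc(F)cc1`, which bears C1, N6 and O7, and partner B is `[CH2:2]=[C:5](C)C=O`, which bears C2 and C5. Two new bonds are needed. C1-C2 forms, and O7-C5 forms. C5 carries the methyl group and the aldehyde group, while C2 is a plain methylene end.

How long would the two forming bonds be at the saddle point? The forecaster reasoned that the carbon end of the three-atom unit would pair with the open methylene carbon. It thought that the oxygen end would reach for the carbon bearing both substituents. The forecaster argued that the aldehyde group would polarise the double bond and leave the methylene carbon the more exposed end. The forecaster concluded that the carbon-carbon contact would be the shorter one and that the carbon-oxygen contact would be stretched.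

How high would the barrier be? The forecaster assumed that the three-atom unit would be reactive toward this alkene. It thought that the loss of conjugation in the alkene partner would add something to the cost. The forecaster pictured the complex of the two molecules as the starting point, and it expected that complex to lie slightly below the separated molecules.

Where on the path would the saddle point lie? The forecaster expected an early one, with both forming bonds still long against their final lengths.

Now to the optimised saddle point itself. The reacting atoms form a ring of five atoms there, with the aldehyde carbonyl group s-cis to the reacting carbon-carbon double bond, and the structure has a single imaginary frequency of 367i cm-1.

The carbon-carbon contact is taken up at this point. The geometry shows C1-C2 at 2.19 Å at the transition state. The forecast of 2.18 Å for C1-C2 came out 0.01 Å too short, which counts as a hit. For reference, the finished ring has C1-C2 at 1.51 Å at the product end of the path.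

The carbon-oxygen contact is the next question. In the same structure one finds O7-C5 at 2.46 Å at the transition state. On this distance, the forecast of 2.45 Å for O7-C5 came out 0.01 Å too short, which counts as a hit. In the finished ring there is O7-C5 at 1.46 Å at the product end of the path.

What does the motion across the saddle point consist of? C1-C2 makes up 72% of the stretching of the two forming bonds in the imaginary mode. As for the course of the whole path, along the path the bonds change in one stage, and along the path O7-C5 lags behind C1-C2.

The energy needs a convention. Throughout, the level is ωB97M-V/def2-TZVP//B3LYP-D3(BJ)/def2-SVP in the gas phase and the energies are given in electronic energy, unless something else is named; a barrier is counted from the complex of the two partners.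

What does it cost to bend the two molecules into the shape that they have at the saddle point? Here the electronic distortion energy of partner A at B3LYP-D3(BJ)/def2-SVP in the gas phase, 15.3 kcal/mol, is larger than that of partner B, 6.7 kcal/mol. Against this cost stands an electronic interaction energy of -14.9 kcal/mol between the two distorted partners at the transition state at B3LYP-D3(BJ)/def2-SVP in the gas phase.

How high is the climb? Counted from the free molecules, the calculation has a barrier in electronic energy above the separated molecules at B3LYP-D3(BJ)/def2-SVP in the gas phase that comes to 7.0 kcal/mol. From the complex, it arrives at a barrier in electronic energy above the complex of the two partners at ωB97M-V/def2-TZVP//B3LYP-D3(BJ)/def2-SVP in the gas phase that comes to 17.3 kcal/mol. The blind forecast of 13.5 kcal/mol for the barrier in electronic energy above the complex of the two partners at ωB97M-V/def2-TZVP//B3LYP-D3(BJ)/def2-SVP in the gas phase came out 3.8 kcal/mol too low. Beyond the saddle point the ring closes with a reaction energy of -43.3 kcal/mol in electronic energy between the minima at the two ends of the path at ωB97M-V/def2-TZVP//B3LYP-D3(BJ)/def2-SVP in the gas phase.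

How far have the bonds come at the saddle point? A word on definitions: charges are IAO charges and bond orders are Wiberg bond orders in the IAO basis, at B3LYP-D3(BJ)/def2-SVP. The forming bonds can be followed one by one: C1-C2 stands at 31% of its change in bond order at the transition state, and O7-C5 stands at 16% of its change in bond order. On average the two forming bonds stand at 23% of their change in bond order. The bonds already present in the two molecules show a C1-N6 bond order of 2.06, a C2-C5 bond order of 1.59 and an O7-N6 bond order of 1.43. Regarding the place of the saddle point on the path, the blind forecast that the transition state would be early holds: the transition state is early.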